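`N#Cc1cccc(C[CH2:7][C:9](=O)[CH:8]=[N+:6]=[N-:5])c1`

The carbonyl carbon C9 has two carbon neighbours: the methylene carbon C7, joined through a second methylene group to a benzene ring, and the diazo carbon C8, which bears one hydrogen and the nitrogen pair N6 and N5. As drawn, N6 has a formal positive charge and N5 a formal negative charge. The ring bears a cyano group meta to the chain, and neither that group nor the ring has a bond that changes. The reaction as drawn is `N#Cc1cccc(C[CH2:7][C:9](=O)[CH:8]=[N+:6]=[N-:5])c1>>N#Cc1cccc(C[CH2:7][CH:8]=[C:9]=O)c1.[N:6]#[N:5]`. Reading across the arrow, the nitrogen pair has left C8 as `[N:6]#[N:5]`, and the formal charges are gone from both products. The carbon count of the chain stays the same, yet its sequence differs. On the reactant side it runs from the ring through the benzylic carbon to C7, C9 and C8; in the product `N#Cc1cccc(C[CH2:7][CH:8]=[C:9]=O)c1` it runs through the same carbon to C7, C8 and C9. So C8 and C9 have changed places, and C9 with its oxygen now stands at the end of the chain as the carbonyl carbon of a ketene. The way to get there is for C7 to migrate from C9 to C8, taking its two hydrogens and the benzylic carbon along. Two bonds break and one forms: C7-C9 breaks, C8-N6 breaks and C7-C8 forms, all in the same step. C8 keeps its hydrogen and C9, and it exchanges N6 for C7, so it has three neighbours on both sides. C9 has three neighbours in the reactant and two in the product, its oxygen and C8, and C9-C8 rises to a double bond. N6-N5 rises to a triple bond in the departing dinitrogen. The carbon-oxygen double bond stands on both sides of the arrow. How high is the barrier to this shift of C7?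

No structure was relaxed in a solvent: each number there rests on single points at the gas-phase geometries and is set against the gas phase; energies are electronic, at B3LYP-D3(BJ)/def2-SVP, the barrier counted from the minimum at the reactant end of the path; 0.5 kcal/mol or less counts as about the same. The calculation gives the rearrangement a barrier of 44.2 kcal/mol in the gas phase. With the conductor-like model, acetonitrile lowers the barrier by 1.1 kcal/mol; toluene lowers it by 0.7 kcal/mol. With SMD, acetonitrile lowers the barrier by 0.7 kcal/mol; toluene raises it by 0.5 kcal/mol: the second counts as about the same as in the gas phase. For toluene SMD leaves the barrier 1.2 kcal/mol above the conductor-like model's, the larger of the two gaps between the models. The charges are IAO charges. The labelled atoms are the methylene carbon C7, the diazo carbon C8, the carbonyl carbon C9 and the two nitrogens N6 and N5: at them C7-C8 forms, C7-C9 and C8-N6 break, C9-C8 rises to a double bond and N6-N5 rises to a triple bond. The labelled atoms bear 0.37 e less charge, whatever its sign, at the transition state than at the reactant end of the path. Take 100 steps computed alike whose labelled atoms bear over 0.10 e less charge, signs aside, at the transition state: acetonitrile in the conductor-like model lowers the barrier in 31 of them, leaves it about the same in 36 and raises it in 33; this step is among the 31 with the lower barrier; in SMD acetonitrile lowers this step's barrier. With the geometries unchanged, a better level, ωB97M-V/def2-TZVP, gives this step a gas-phase barrier of 35.2 kcal/mol.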